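From `C/[N:5]=[N+:7](\C)[N-:6]C1CC1.CC(=O)[C:4]#[CH:9]>>CC(=O)[C:4]1=[CH:9][N:5](C)[N:7](C)[N:6]1C1CC1`, the bonds to make are N5-C9 and N6-C4, and no bond has to break outright. As drawn, from left to right, this step is a 1,3-dipolar cycloaddition of an azimine to an alkyne.

Notes on the left side. `C/[N:5]=[N+:7](\C)[N-:6]C1CC1` is the azimine, an open chain of three nitrogens: N5 carries a methyl group and is double-bonded to N7; N7 carries another methyl group and a formal positive charge; N6 carries a cyclopropyl group and a formal negative charge. The other reactant, `[CH:9]#[C:4]C(C)=O`, is a terminal alkyne: C9 carries the hydrogen and C4 carries an acetyl group.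

Right side: `CC(=O)[C:4]1=[CH:9][N:5](C)[N:7](C)[N:6]1C1CC1` is one molecule with a five-membered ring of three nitrogens and two carbons, and it has no formal charges as drawn. N5-N7, double in the azimine, drops to a single bond. C9-C4, triple in the alkyne, is a double bond in the product. The methyl-bearing N5 ends up on the hydrogen-bearing carbon, and the cyclopropyl-bearing N6 ends up on the acetyl-bearing carbon.

Reaction energies are differences between the separate, relaxed molecules of the two sides; both levels are run on one set of geometries, from B3LYP-D3(BJ)/def2-SVP; all energies are electronic energies in the gas phase. From B3LYP/def2-SVP to B3LYP-D3(BJ)/def2-SVP this step's reaction energy goes from -52.6 kcal/mol to -61.6 kcal/mol: a shift of -9.0 kcal/mol. For this class (413 counted steps), the shift has its median at -8.1 kcal/mol; -9.8 kcal/mol to -6.8 kcal/mol holds eight of ten; this step is among those counted and lies inside that span. On a further step of the class, the reaction energy at B3LYP-D3(BJ)/def2-SVP is estimated as the one at B3LYP/def2-SVP less 8.1 kcal/mol, give or take 1.7 kcal/mol (how far the span above reaches from its median); the margin is on the shift between the two levels alone, not on how accurate either level is. Worked on this step, -52.6 kcal/mol less 8.1 kcal/mol makes -60.7 kcal/mol, where B3LYP-D3(BJ)/def2-SVP gives -61.6 kcal/mol; 0.9 kcal/mol apart, inside the margin. This step's reaction energy is better taken from ωB97M-V/def2-TZVP, which on the same geometries gives -59.3 kcal/mol.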